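Both reactions use the same alkyne and differ in one group. The 4-methylphenyl member is drawn as `Cc1ccc(/[CH:9]=[S+:5]/[O-:7])cc1.FC(F)(F)[C:8]#[CH:1]>>Cc1ccc([C@H:9]2[S:5][O:7][CH:1]=[C:8]2C(F)(F)F)cc1`, and the isopropyl member as `CC(C)/[CH:9]=[S+:5]/[O-:7].FC(F)(F)[C:8]#[CH:1]>>CC(C)[C@H:9]1[S:5][O:7][CH:1]=[C:8]1C(F)(F)F`. In each, C9 carries a hydrogen and is doubly bonded to S5, which holds O7; S5 bears the formal positive charge and O7 the formal negative one. The alkyne has a terminal C1 bearing hydrogen and an inner C8 bearing the trifluoromethyl group. C9-C8 forms and O7-C1 forms, and the product holds a ring of five atoms: C9, S5, O7, C1 and C8. The group that varies sits directly on C9, an atom that gains a bond: a 4-methylphenyl ring in one member, an isopropyl group in the other.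

What should that change do to the barrier? From the structures one would expect the ring on C9 to be conjugated with the carbon-sulfur double bond and to stabilise the reactant. The forecaster reasoned that reaching the transition state would twist the ring out of that conjugation and would cost distortion energy. The forecaster thought that orbital help from the methyl group on the ring would recover only part of that. The forecaster expected the isopropyl member to have the lower barrier, because that member would start from a more reactive dipole and would pay less distortion energy. The forecaster guessed how wide the gap would be as well.

What follows is electronic energy at ωB97M-V/def2-TZVP on geometries from B3LYP-D3(BJ)/def2-SVP in the gas phase wherever nothing else is named, with each barrier counted from the separated molecules. On the order of the two barriers, the blind forecast that the isopropyl member would have the lower barrier does not hold: the barrier in electronic energy above the separated molecules at ωB97M-V/def2-TZVP//B3LYP-D3(BJ)/def2-SVP in the gas phase for the 4-methylphenyl member, 14.3 kcal/mol, is lower than that for the isopropyl member, 16.2 kcal/mol. The blind forecast of 1.5 kcal/mol for the gap by which the isopropyl member would lie below the other, both barriers taken in electronic energy above the separated molecules at ωB97M-V/def2-TZVP//B3LYP-D3(BJ)/def2-SVP in the gas phase, came out 3.4 kcal/mol too large. Stated from one member to the other, the barrier in electronic energy above the separated molecules at ωB97M-V/def2-TZVP//B3LYP-D3(BJ)/def2-SVP in the gas phase of the 4-methylphenyl member lies 1.9 kcal/mol below that of the isopropyl member.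

How do the two transition states compare? Bond orders are Wiberg bond orders in the IAO basis, at B3LYP-D3(BJ)/def2-SVP. The bond to ask about at the start is C9-C8, which forms on the carbon that carries the varied group. The next is O7-C1, which forms at the other end of the three-atom unit. The two members are about the same in the C9-C8 distance, the O7-C1 distance, the share of its change in bond order that C9-C8 has made and the share of its change in bond order that O7-C1 has made, all at the transition state.

Within each member, how do the two new bonds stand against each other? At the transition state of the 4-methylphenyl member, O7-C1 and C9-C8 are about equally far along. At the transition state of the isopropyl member, O7-C1 and C9-C8 are about equally far along.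

Where on the way from reactants to product do these structures lie? The transition state is early in both members.

Where does each step end? The reaction energy in electronic energy between the separate, relaxed molecules of the two sides at ωB97M-V/def2-TZVP//B3LYP-D3(BJ)/def2-SVP in the gas phase for the 4-methylphenyl member, -59.1 kcal/mol, is higher than that for the isopropyl member, -61.2 kcal/mol.

One more comparison of barriers remains, on the same structures. The barrier in electronic energy above the separated molecules at B3LYP-D3(BJ)/def2-SVP in the gas phase for the isopropyl member, 5.0 kcal/mol, and that for the 4-methylphenyl member, 4.3 kcal/mol, are about the same.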